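A: `[Pd+:5]([c:1]1c(ccnc1)NC(=O)Cc1c2c(n(OC)c1)cccc2)(<-[P:2](c1ccccc1)(c1ccccc1)c1ccccc1)<-[OH:4][B-:3]([c:6]1sccc1)(O)O>>[Pd:5](<-[P:2](c1ccccc1)(c1ccccc1)c1ccccc1)(<-[OH:4][B:3](O)O)([c:1]1c(NC(=O)Cc2cn(c3c2cccc3)OC)ccnc1)[c:6]1cccs1` Start at the thiophene ring, where C6 sits beside the sulfur and carries B3.

B: B3 holds C6, O4 and further hydroxyl groups, and O4 leads on to Pd5. The drawing leaves it out, but C6 bridges B3 and Pd5 from the start.

A: What else sits on the metal?

B: The phosphine is triphenylphosphine, bound through P2. Pd5 also holds C1 of a pyridine ring, whose neighbouring carbon bears an amide nitrogen, and the amide chain runs on to an indole with a methoxy group on its nitrogen.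

A: The step is a transmetalation from boron to palladium. The thiophene ring is the group on the move.

B: Only this step of the coupling was computed, starting from the bound boronate. Pd5 keeps C1, P2 and O4 in the end form.

A: The origin of both energies and geometries is OrbMol v2 (a neural network potential).

B: The forecaster read Pd5 as a cationic square-planar centre, with a ring of palladium, oxygen, boron and carbon almost set up. The thienyl ring looked electron-rich and its C6-B3 bond long and polarised, so it was taken as a nucleophile towards the electron-poor metal, opposite the weakly donating phosphine. Little reorganisation seemed necessary: the ring would tilt, C6 would slide into a true bond and B3 would begin to flatten. The forecaster judged the barrier modest, with the adjacent sulfur holding positive character at C6 (a mistake, as electrophilic attack at that carbon puts any such character elsewhere in the thiophene) and the strained ring carrying most of the cost. The saddle point was placed early to central, with the forming bond already well advanced. Charge neutralisation to a neutral boric acid on O4, plus a strong metal-carbon bond outweighing the lost carbon-boron bond, made the step look clearly downhill.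

A: What did the calculation find?

B: Gas-phase electronic energy is meant, measured from the first minimum. It gives a barrier of 7.8 kcal/mol. The barrier comes from a single starting conformer. The guess for the barrier, 9.0 kcal/mol, turned out 1.2 kcal/mol too high. The second minimum sits 6.6 kcal/mol below the first, which leaves 14.4 kcal/mol for the reverse step. The guess of -17.0 kcal/mol for end minus start proved 10.4 kcal/mol too low. The potential aims to copy ωB97M-V with def2-TZVPD.

A: What happens to the bonds at C6?

B: The bond Pd5-C6 is completed, and C6-B3 is lost. In the starting form Pd5-C6 is 2.45 Å, at the top of the barrier 2.15 Å, in the final form 2.04 Å. For the forming bond at the transition state the forecast was 2.20 Å, 0.05 Å too long. C6-B3 is 1.66 Å in the starting form and 2.01 Å at the top of the barrier. On the breaking bond at the transition state the forecaster named 1.90 Å, which is 0.11 Å too short.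

A: And the geometry around Pd5 and B3?

B: At the top of the barrier the four atoms on Pd5 pair off, C6 across from P2 and O4 across from C1. The angle P2-Pd5-C6 moves from 171° at the top of the barrier to 175° in the final form. The angle Pd5-C6-B3 moves from 87° in the starting form to 81° at the top of the barrier. The total of the angles between the oxygens at B3 is 329° in the starting form, 343° at the top of the barrier and 360° in the final form. At the top of the barrier Pd5-C1 comes to 1.98 Å; it is 1.98 Å in the starting form and 1.97 Å in the final form. At the top of the barrier Pd5-P2 is 2.31 Å; it is 2.27 Å in the starting form and 2.37 Å in the final form.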